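Put the two structures side by side and read them with me. You have `C[C:2]1=[C:1](c2c(F)c(F)c(F)c(F)c2F)[CH2:6][C:7](=O)[O:3][CH2:5]1`, the pentafluorophenyl member, and `C[C:2]1=[C:1](F)[CH2:6][C:7](=O)[O:3][CH2:5]1`, the fluoro member. Each is a six-membered ring with one ring oxygen. Going round it, you meet C1, C2, C5, O3, C7 and C6. C2 carries a methyl group in both, C1 and C2 share the ring double bond, and C7 carries the carbonyl oxygen. What is changed? Only the group on C1.

Which bonds have to change? The ring gives up carbon dioxide and leaves a diene, `[CH2:5]=[C:2](C)[C:1](=[CH2:6])c1c(F)c(F)c(F)c(F)c1F` in one case and `[CH2:5]=[C:2](C)[C:1](=[CH2:6])F` in the other. C6-C7 breaks and C5-O3 breaks. C6-C1, C2-C5 and O3-C7 each rise to a double bond, and C1-C2 drops to a single bond. C1 holds on to all its neighbours. It stands next to C6, one end of the breaking C6-C7 bond.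

What would you make of that from the structures alone? The forecaster pictured allylic, partly radical-like character spread over C6, C1 and C2 at the transition state. It reasoned that a pentafluorophenyl group on C1 would take up this character through its pi system (a mistake, since an allyl unit carries such character on its end carbons, and C1 is the middle one) and would conjugate with the forming diene. The forecaster thought fluorine on C1 would offer only weak lone-pair donation. The forecaster expected the pentafluorophenyl member to have the lower electronic barrier, and it guessed a definite margin.

Barriers are counted from the reactant at its lowest located minimum; unless something else is named they are given in electronic energy, in the gas phase, at ωB97M-V/def2-TZVP//B3LYP-D3(BJ)/def2-SVP. The blind forecast that the pentafluorophenyl member would have the lower barrier does not hold: the barrier in electronic energy above the reactant at its lowest located minimum at ωB97M-V/def2-TZVP//B3LYP-D3(BJ)/def2-SVP in the gas phase for the fluoro member, 43.4 kcal/mol, is lower than that for the pentafluorophenyl member, 49.3 kcal/mol. How wide is the gap between the two? The barrier in electronic energy above the reactant at its lowest located minimum at ωB97M-V/def2-TZVP//B3LYP-D3(BJ)/def2-SVP in the gas phase of the pentafluorophenyl member lies 5.9 kcal/mol above that of the fluoro member. The blind forecast of 2.0 kcal/mol for the gap by which the pentafluorophenyl member would lie below the other, both barriers taken in electronic energy above the reactant at its lowest located minimum at ωB97M-V/def2-TZVP//B3LYP-D3(BJ)/def2-SVP in the gas phase, came out 7.9 kcal/mol too large.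

Now go to the transition states. The bond orders are of Wiberg's kind, in the IAO basis and the charges are IAO charges, at B3LYP-D3(BJ)/def2-SVP. Begin with C6-C7, the breaking bond beside C1, then take C5-O3 across the ring. The two members are about the same in the C6-C7 distance, the C5-O3 distance, the charge on C5, the charge on O3 and the charge on C7, all at the transition state. How evenly do these two bonds go in each member? C5-O3 is further along than C6-C7 at the transition state of the fluoro member. Now the second member: at the transition state of the pentafluorophenyl member, C6-C7 is less advanced than C5-O3. And where on the path do the two saddle points stand? The transition state is central in both members. Where does the step end, once the carbon dioxide has left? The reaction energy in electronic energy between the separate, relaxed molecules of the two sides at ωB97M-V/def2-TZVP//B3LYP-D3(BJ)/def2-SVP in the gas phase for the fluoro member, 0.7 kcal/mol, is lower than that for the pentafluorophenyl member, 3.4 kcal/mol.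

That leaves the atom beside the group, C6, and its charge. The charge on C6 at the transition state of the pentafluorophenyl member, -0.31 e, is more positive than that at the transition state of the fluoro member, -0.35 e. Does the charge on C6 go along with the barrier in this pair?

In this pair the lower barrier in electronic energy above the reactant at its lowest located minimum at ωB97M-V/def2-TZVP//B3LYP-D3(BJ)/def2-SVP in the gas phase goes with the more negative charge on C6 at the transition state.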